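Look at the named atoms in `[H]/N=[CH:7]\[CH:3]=C.O[OH:5]>>[H]/N=[CH:7]\[O:5]O.C=[CH2:3]`: which bonds among C3, H5, C7 and O5 have to be made, and which have to be broken? Sorted by what happens to the bonds, this step stands with steps that start from two molecules, from a public data set, recomputed alike, in which likewise a carbon-hydrogen bond forms, a carbon-oxygen bond forms, a carbon-carbon bond breaks and a hydrogen-oxygen bond breaks. In the steps of one class the same bonds change and the same ones share an atom; the members have at most 10 non-hydrogen atoms.

What are you starting from? One molecule, `[H]/N=[CH:7]\[CH:3]=C`, is a chain of four heavy atoms: a nitrogen bearing one hydrogen, double-bonded to C7, then a single bond from C7 to C3, then a double bond from C3 to a terminal methylene carbon. C7 and C3 each carry one hydrogen. The partner is hydrogen peroxide, `O[OH:5]`: O5 bears H5 and is singly bonded to the other oxygen, which carries a hydrogen of its own. Which atoms change partners? C7-C3 breaks and O5-H5 breaks, while C3-H5 forms and C7-O5 forms. At the saddle point the reacting atoms C3, H5, O5 and C7 form a ring of four atoms. What do you get out? Two molecules: in `[H]/N=[CH:7]\[O:5]O`, C7 now bears O5 where it bore C3, and in ethene, `C=[CH2:3]`, C3 now bears two hydrogens, the former H5 being the new one.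

Geometries from B3LYP-D3(BJ)/def2-SVP; on them electronic energies in the gas phase, barriers from the separated molecules. This step's barrier is 68.1 kcal/mol at B3LYP-D3(BJ)/def2-SVP and 77.8 kcal/mol at ωB97M-V/def2-TZVP: it moves by +9.7 kcal/mol. The class's own record, 69 steps computed alike: a median move of +8.8 kcal/mol, eight of ten from +6.8 kcal/mol to +10.3 kcal/mol: this step lies inside that span. Add the class's median to a barrier at B3LYP-D3(BJ)/def2-SVP: in eight of ten or more of these steps the sum lay within 2.0 kcal/mol of the barrier at ωB97M-V/def2-TZVP; on a next step of the class allow for as much. Taken as it is, this step's barrier at B3LYP-D3(BJ)/def2-SVP misses the one at ωB97M-V/def2-TZVP by 9.7 kcal/mol; adding the median gives 76.9 kcal/mol and leaves 0.9 kcal/mol: within the allowance. The 69 steps counted include this step.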